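Let us begin with what is on the board. One partner is the nitrone `c1ccc([N+:5](=[CH2:1])[O-:4])cc1`. C1 is a methylene end with two hydrogens, N5 carries the phenyl group and the positive formal charge, and O4 sits on N5 with the negative formal charge. The other partner is the terminal alkyne `c1coc([C:6]#[CH:8])c1`. C6 carries the furan ring, C8 carries one hydrogen, and a triple bond joins the two.

The nitrone offers two reacting ends, C1 and O4, and the alkyne offers two, C6 and C8. There are two ways to join them up, and each closes a five-membered ring of C1, N5, O4, C6 and C8. Here is one of them: `c1ccc([N+:5](=[CH2:1])[O-:4])cc1.c1coc([C:6]#[CH:8])c1>>c1ccc([N:5]2[CH2:1][CH:8]=[C:6](c3ccco3)[O:4]2)cc1`. In this pairing C1-C8 forms and O4-C6 forms, and the furan-bearing carbon ends up on oxygen in `C1=C(c2ccco2)ON(c2ccccc2)C1`. We call this the substituted carbon at oxygen path. Here is the other: `c1ccc([N+:5](=[CH2:1])[O-:4])cc1.c1coc([C:6]#[CH:8])c1>>c1ccc([N:5]2[CH2:1][C:6](c3ccco3)=[CH:8][O:4]2)cc1`. Now C1-C6 forms and O4-C8 forms, and the furan-bearing carbon ends up on carbon in `[CH:8]1=[C:6](c2ccco2)[CH2:1][N:5](c2ccccc2)[O:4]1`. That is the substituted carbon at carbon path. On either path C1-N5 drops to a single bond and C6-C8 drops to a double bond. Each path makes one carbon-carbon bond and one carbon-oxygen bond, and the two differ in which alkyne carbon goes where.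

What would one expect from these structures alone? The forecaster reasoned that the furan ring would raise the alkyne's occupied frontier orbital and would put its larger lobe on C8. It argued that the nitrone's best accepting orbital should have its larger lobe on C1. Matching the large lobes should then join C1 to C8 and O4 to C6. It thought that the oxygen end of the nitrone would tolerate an approaching substituent more readily than the carbon end. The forecaster expected that the substituted carbon at oxygen path would have the lower barrier, and it guessed a size for the gap.

We fix the ground for energies here: energies are given in electronic energy at ωB97M-V/def2-TZVP//B3LYP-D3(BJ)/def2-SVP in the gas phase and a barrier is counted from the separated molecules, unless something else is named. The blind forecast that the substituted carbon at oxygen path would have the lower barrier does not hold: the barrier in electronic energy above the separated molecules at ωB97M-V/def2-TZVP//B3LYP-D3(BJ)/def2-SVP in the gas phase on the substituted carbon at carbon path, 8.1 kcal/mol, is lower than that on the substituted carbon at oxygen path, 9.3 kcal/mol. As for the size of the gap, the blind forecast of 2.0 kcal/mol for the gap by which the substituted carbon at oxygen path would lie below the other, both barriers taken in electronic energy above the separated molecules at ωB97M-V/def2-TZVP//B3LYP-D3(BJ)/def2-SVP in the gas phase, came out 3.2 kcal/mol too large.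

Now we walk each path to its saddle point. We also need a convention here: bond orders are Wiberg bond orders in the IAO basis and charges are IAO charges, at B3LYP-D3(BJ)/def2-SVP. Pair C1 with C8 and O4 with C6, and the optimised saddle point has C1-C8 at 2.16 Å and O4-C6 at 2.37 Å at the transition state of the substituted carbon at oxygen path. C1-C8 is further along than O4-C6 at the transition state of the substituted carbon at oxygen path. Pair C1 with C6 and O4 with C8, and the saddle point comes with C1-C6 at 2.27 Å and O4-C8 at 2.11 Å at the transition state of the substituted carbon at carbon path. At the transition state of the substituted carbon at carbon path, C1-C6 and O4-C8 are about equally far along. On the position of these saddle points along the reaction, the transition state is early in both paths.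

What about the charges? For the two reacting atoms of the nitrone, the two paths are about the same in the charge on C1 and the charge on O4, all at the transition state. Next we ask about the alkyne carbons. Where C1 meets C8, the calculation has C8 with a charge of -0.22 e at the transition state of the substituted carbon at oxygen path beside C6 with a charge of -0.01 e. Where C1 meets C6, the computed structure has C6 with a charge of -0.11 e at the transition state of the substituted carbon at carbon path beside C8 with a charge of -0.14 e.

Now we can state the verdict. The levels tried split on which path they name, and we keep ours beside the verdict. The barrier in electronic energy above the separated molecules at ωB97M-V/def2-TZVP//B3LYP-D3(BJ)/def2-SVP in the gas phase of the substituted carbon at carbon path lies 1.2 kcal/mol below that of the substituted carbon at oxygen path, and the substituted carbon at carbon path is favoured over the substituted carbon at oxygen path, of the paths computed. At the product end of each path, the reaction energy in electronic energy between the separate, relaxed molecules of the two sides at ωB97M-V/def2-TZVP//B3LYP-D3(BJ)/def2-SVP in the gas phase on the substituted carbon at oxygen path, -55.1 kcal/mol, and that on the substituted carbon at carbon path, -55.6 kcal/mol, are about the same. Finally, we turn to the level used for the geometries: the barrier in electronic energy above the separated molecules at B3LYP-D3(BJ)/def2-SVP in the gas phase on the substituted carbon at oxygen path, 3.1 kcal/mol, and that on the substituted carbon at carbon path, 2.9 kcal/mol, are about the same.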